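`CC(=O)/[CH:9]=[CH:1]/[CH:2]=[CH2:4].COC(=O)[CH:5]=[O:3]`

Two bonds to make: C4-C5 forms, joining the methylene end of the diene to the aldehyde carbon, and C9-O3 forms, joining the other end of the diene to the aldehyde oxygen. Nothing breaks outright. C4-C2 drops to a single bond, C1-C9 drops to a single bond, and C5-O3 drops to a single bond, while C2-C1 rises to a double bond.

Now the molecules, for later me. The diene is `C=C/C=C/C(C)=O`, labelled `CC(=O)/[CH:9]=[CH:1]/[CH:2]=[CH2:4]`. Its chain runs C4, C2, C1, C9. C4 is a bare methylene end with two hydrogens, C2 and C1 carry one hydrogen each, and C9 carries one hydrogen and an acetyl group. The acetyl carbonyl is attached directly to C9, and none of its bonds appears in the list of changes.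

The partner is methyl glyoxylate, `COC(=O)C=O`, labelled `COC(=O)[CH:5]=[O:3]`. C5 is the aldehyde carbon, O3 is the aldehyde oxygen, and C5 carries one hydrogen and a methyl ester group. The ester carbonyl is attached directly to C5, and it stays out of the list of changes too.

The whole step as drawn: `CC(=O)/[CH:9]=[CH:1]/[CH:2]=[CH2:4].COC(=O)[CH:5]=[O:3]>>COC(=O)[C@@H:5]1[CH2:4][CH:2]=[CH:1][C@@H:9](C(C)=O)[O:3]1`. At the transition state the reacting atoms form a ring of six atoms, and this is the exo approach.

The product is `COC(=O)[C@@H:5]1[CH2:4][CH:2]=[CH:1][C@@H:9](C(C)=O)[O:3]1`, a dihydropyran. Read around its ring: O3, C5, C4, C2, C1, C9, back to O3. That is a ring of six atoms with one oxygen. The methyl ester group ends up on C5 and the acetyl group on C9, so each group stands on a ring carbon bonded to O3. C4 is now a ring methylene between C5 and C2. The ring keeps one carbon-carbon double bond, between C2 and C1. C5 and C9 are both drawn as stereocentres, each with one hydrogen.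

For this reaction's class there is a card, counted over 36 reactions that we computed ourselves; as drawn, each is a hetero-Diels-Alder reaction of a diene with a heterodienophile, and each has a path that joins its two ends; all of them are computed here along the path that takes the exo approach, and pair butadiene or a 1-substituted open-chain diene with an aliphatic aldehyde. Energies are electronic energies at ωB97M-V/def2-TZVP//B3LYP-D3(BJ)/def2-SVP in the gas phase; a barrier counts from the separated molecules. The card's median barrier is 27.4 kcal/mol, and eight of ten of its barriers lie between 21.1 kcal/mol and 30.8 kcal/mol. The card's test on itself: each member is left out in turn and given the median of the others; the mean absolute error is 2.8 kcal/mol, and 50% of the estimates lie within two kcal/mol. Left out in its turn, this reaction is given 27.5 kcal/mol. The calculation gives a barrier of 20.3 kcal/mol. That lies under the lower end of the span of the card's middle eight tenths. The estimate missed by 7.2 kcal/mol, too high; that is larger than the card's mean error of 2.8 kcal/mol. At the saddle point, for C4-C5 the card's middle eight tenths run from 2.00 Å to 2.19 Å, the card's estimate is 2.08 Å, the calculated length 2.08 Å; for C9-O3 the card's middle eight tenths run from 1.87 Å to 2.05 Å, the card's estimate is 1.97 Å, the calculated length 2.00 Å. As judged by how far its bonds have changed, the saddle point is central.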